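In `COC(=O)O[C:7]1=[C:9](C(F)(F)F)[CH2:8][N:3]=[N:5][CH2:1]1>>COC(=O)O[C:7]([C:9](C(F)(F)F)=[CH2:8])=[CH2:1].[N:3]#[N:5]`, C7 bears the oxygen of a methyl carbonate group and C9 bears a trifluoromethyl group. The step drawn here, read from left to right, is a retro-Diels-Alder loss of dinitrogen from a 3,6-dihydropyridazine to a diene.

The reactant, `COC(=O)O[C:7]1=[C:9](C(F)(F)F)[CH2:8][N:3]=[N:5][CH2:1]1`, is a six-membered ring of four carbons and two nitrogens. Within the carbonate group, a carbonyl carbon is bonded to a methoxy oxygen and to the oxygen on C7. C7 and C9 carry no hydrogen and are joined by the ring's carbon-carbon double bond. On the far side of each stands a methylene carbon: C1 is bonded to C7, and C8 to C9. Each methylene carbon is also bonded to one nitrogen of the ring's nitrogen-nitrogen double bond, C1 to N5 and C8 to N3.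

The product side holds two separate molecules. One is the open-chain diene `[CH2:1]=[C:7](OC(=O)OC)[C:9](=[CH2:8])C(F)(F)F`, a chain of four carbons running C1, C7, C9, C8, with C1 and C8 as its methylene ends. The other is dinitrogen, `[N:3]#[N:5]`, made up of N3 and N5 alone. Two bonds break, C8-N3 and C1-N5, and the ring opens at both. No pair of atoms is bonded on the product side that was unbonded in the reactant; the new features are changes of bond order. C8-C9 rises to a double bond, and C7-C1 rises to a double bond. C9-C7 drops to a single bond. N5-N3 rises to a triple bond.

One set of geometries, optimised at B3LYP-D3(BJ)/def2-SVP, serves both levels; a reaction energy is the difference between the separate, relaxed molecules of the two sides; the comparison is of electronic energies in the gas phase. From B3LYP-D3(BJ)/def2-SVP to ωB97M-V/def2-TZVP this step's reaction energy goes from -31.0 kcal/mol to -35.5 kcal/mol: a shift of -4.5 kcal/mol. Within the class, over 345 counted steps, the same change of level shifts the reaction energy by -5.0 kcal/mol in the median, by -6.5 kcal/mol to -3.4 kcal/mol in eight of ten; this step is among those counted and lies inside that span. For a further step in this class, the class's rule gives its reaction energy at ωB97M-V/def2-TZVP as the one at B3LYP-D3(BJ)/def2-SVP less 5.0 kcal/mol; the margin is 1.6 kcal/mol, as far as that span reaches from the median; such a margin covers the move from one level to the other and says nothing of the error left at the second. On this step: -31.0 kcal/mol less 5.0 kcal/mol gives -36.0 kcal/mol; the calculation at ωB97M-V/def2-TZVP has -35.5 kcal/mol; 0.5 kcal/mol apart, inside the margin.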